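Which bonds have to be made and broken in `CCC(=O)CC[C:7](C)([CH3:8])[Se@@:1](C)=[O:5]>>CCC(=O)CC[C:7](C)=[CH2:8].C[Se:1][OH:5]`? The step drawn here, read from left to right, is a selenoxide syn elimination. You can read the answer off the labels: H8-O5 forms, while H8-C8 and C7-Se1 break. What are you starting from? It is one molecule, `CCC(=O)CC[C:7](C)([CH3:8])[Se@@:1](C)=[O:5]`, with a ketone at one end of its chain and selenium at the other. Se1 is a stereocentre, and it carries O5 through a double bond, a methyl group and C7. What sits on C7? It bears Se1, C8, a methyl group and a chain of two methylene groups leading to the ketone carbonyl, with an ethyl group beyond it. C8 is a methyl carbon, and H8 is one of its three hydrogens. And what comes out? You get two molecules. In `[CH2:8]=[C:7](C)CCC(=O)CC` the C8-C7 bond rises to a double bond, which leaves C8 a terminal methylene end. In `C[Se:1][OH:5]`, O5 now bears the former H8 and is joined to Se1 by a single bond. Barriers from the reactant at its lowest located minimum, in electronic energy, in the gas phase, on geometries optimised at B3LYP-D3(BJ)/def2-SVP. Between M06-2X/def2-TZVP and ωB97M-V/def2-TZVP this step's barrier moves by +0.5 kcal/mol: from 27.2 kcal/mol to 27.7 kcal/mol. In its class 151 steps are computed alike, median move +0.7 kcal/mol; the middle eight tenths reach from +0.4 kcal/mol to +1.1 kcal/mol: this step lies inside that span. For a next step computed alike, put the ωB97M-V/def2-TZVP barrier at the M06-2X/def2-TZVP barrier plus the class's median, allowance 0.4 kcal/mol: for eight of ten or more of the counted steps the allowance was enough. This step's own barriers, 27.2 kcal/mol at M06-2X/def2-TZVP and 27.7 kcal/mol at ωB97M-V/def2-TZVP, differ by 0.5 kcal/mol; with the median added the sum reads 27.9 kcal/mol and misses by 0.2 kcal/mol: within the allowance. This step belongs to the 151 steps counted.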